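The reactant `CNC(=O)[C@H:9]([CH:5]=[CH2:1])[O:8][C:4](OC)=[CH2:3]` has C9 at its centre. C9 carries a methylamide group, the vinyl group made of C5 and C1, and the ether oxygen O8. O8 is bonded to C4, which also carries a methoxy group and is doubly bonded to the methylene end C3.

Which bonds must change to reach `CNC(=O)/[CH:9]=[CH:5]\[CH2:1][CH2:3][C:4](OC)=[O:8]`? C3-C1 forms and O8-C9 breaks. C4-O8 rises to a double bond, and so does C9-C5. C3-C4 drops to a single bond, as does C5-C1. The six reacting atoms form a ring at the transition state, and its shape is a boat.

How high would one place the climb from the structures alone? The forecaster reasoned that the methoxy group on C4 would support positive character growing there as the ether bond weakens. It reasoned that the amide group on C9 should take up negative character on the allyl part, so that the two ends would suit each other in polarity. Both effects were expected to bring the barrier below that of a plain allyl vinyl ether. The forecaster thought the boat shape would cost something against a chair, and that this should push the estimate back up.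

And the energy of the reaction? The forecaster expected the change of the ketene acetal into an ester carbonyl to be very favourable. It reasoned that the new alkene next to the amide carbonyl would add further stabilisation.

A convention comes ahead of any energy: unless something else is named, an energy here is an electronic energy at ωB97M-V/def2-TZVP on geometries from B3LYP-D3(BJ)/def2-SVP in the gas phase, and a barrier is counted from the reactant at its lowest located minimum.

The saddle point then stands at a barrier in electronic energy above the reactant at its lowest located minimum at ωB97M-V/def2-TZVP//B3LYP-D3(BJ)/def2-SVP in the gas phase that comes to 28.9 kcal/mol. On this height, the blind forecast of 29.0 kcal/mol for the barrier in electronic energy above the reactant at its lowest located minimum at ωB97M-V/def2-TZVP//B3LYP-D3(BJ)/def2-SVP in the gas phase was 0.1 kcal/mol too high, which counts as a hit.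

The blind forecast of -22.0 kcal/mol for the reaction energy in electronic energy between the separate, relaxed molecules of the two sides at ωB97M-V/def2-TZVP//B3LYP-D3(BJ)/def2-SVP in the gas phase was 15.3 kcal/mol too high.

What does another starting point give? Counting from the end of the path yields a barrier in electronic energy above the minimum at the reactant end of the path at ωB97M-V/def2-TZVP//B3LYP-D3(BJ)/def2-SVP in the gas phase that comes to 23.1 kcal/mol.

What do other levels make of the same geometries? Keeping the structures of the saddle point and of the minima on both sides as B3LYP-D3(BJ)/def2-SVP gave them, the barrier in electronic energy above the reactant at its lowest located minimum in the gas phase is 22.0 kcal/mol at B3LYP-D3(BJ)/def2-SVP, 22.6 kcal/mol at B3LYP/6-31G(d), 19.9 kcal/mol at B3LYP-D3(BJ)/6-31G(d), 24.8 kcal/mol at PBE0-D3(BJ)/def2-TZVP and 28.9 kcal/mol at ωB97M-V/def2-TZVP. Against the geometry's own level, in electronic energy in the gas phase, the change from B3LYP-D3(BJ)/def2-SVP to PBE0-D3(BJ)/def2-TZVP//B3LYP-D3(BJ)/def2-SVP raises the barrier, counted from the reactant at its lowest located minimum, by 2.8 kcal/mol. With the other basis set, in electronic energy in the gas phase, the change from B3LYP-D3(BJ)/def2-SVP to B3LYP-D3(BJ)/6-31G(d)//B3LYP-D3(BJ)/def2-SVP lowers the barrier, counted from the reactant at its lowest located minimum, by 2.1 kcal/mol.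

What does a surrounding medium do? For toluene, going from the gas phase to the SMD (solvation model based on density) continuum model of toluene at B3LYP-D3(BJ)/def2-SVP, in electronic energy, moves the barrier, counted from the reactant at its lowest located minimum, by 0.5 kcal/mol, which counts as about the same. For acetonitrile, going from the gas phase to the SMD (solvation model based on density) continuum model of acetonitrile at B3LYP-D3(BJ)/def2-SVP, in electronic energy, moves the barrier, counted from the reactant at its lowest located minimum, by 0.6 kcal/mol, which counts as about the same.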